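`[H]/N=[CH:3]\[NH:6]/[C:5](N)=[C:2](\C)N`

Look at the ring in which the bonds change: at the saddle point the reacting atoms C2, C3, N6 and C5 form a ring of four atoms. Where do these atoms sit in the starting molecule? Read them off `[H]/N=[CH:3]\[NH:6]/[C:5](N)=[C:2](\C)N`. C3 is the carbon of the formimidoyl group, and it hangs on the nitrogen N6. N6 is bonded to C5, which bears an amino group. C5 is drawn with a double bond to C2, and C2 carries a methyl group and an amino group of its own.

Now the product, `[H]/N=[CH:3]\[C:2](C)(N)/[C:5](N)=[N:6]/[H]`. What has happened? The formimidoyl carbon has changed its partner. C2-C3 forms, N6-C3 breaks. In the drawn structures N6-C5 rises to a double bond, and C5-C2 drops to a single bond. N6 keeps its hydrogen throughout. You can write the whole event in one line as `[H]/N=[CH:3]\[NH:6]/[C:5](N)=[C:2](\C)N>>[H]/N=[CH:3]\[C:2](C)(N)/[C:5](N)=[N:6]/[H]`.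

All structures of this step, the saddle point and the minima on both sides of it, were optimised at B3LYP-D3(BJ)/def2-SVP in the gas phase. The other levels are single points on those same structures.

Here are the open questions. How high is the climb to that four-atom ring? What does each of the other levels give for it, and how does each stand against the level of the structures?

A word on bookkeeping before any energy: energies are given in electronic energy at B3LYP-D3(BJ)/def2-SVP in the gas phase, unless something else is named, and a barrier is counted from the minimum at the reactant end of the path.

You take the levels by name, starting with the one that found the structures. For the climb, keeping the structures of the saddle point and of the minima on both sides as B3LYP-D3(BJ)/def2-SVP gave them, the barrier in electronic energy above the minimum at the reactant end of the path in the gas phase is 55.6 kcal/mol at B3LYP-D3(BJ)/def2-SVP, 55.5 kcal/mol at B3LYP/def2-SVP, 57.7 kcal/mol at M06-2X/def2-TZVP and 56.0 kcal/mol at ωB97M-V/def2-TZVP.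

And the reaction energies, in the same order? At the level of the structures you get a -1.8 kcal/mol reaction energy in electronic energy between the minima at the two ends of the path at B3LYP-D3(BJ)/def2-SVP in the gas phase. Next comes a -1.0 kcal/mol reaction energy in electronic energy between the minima at the two ends of the path at B3LYP/def2-SVP//B3LYP-D3(BJ)/def2-SVP in the gas phase. The third level yields a -2.8 kcal/mol reaction energy in electronic energy between the minima at the two ends of the path at M06-2X/def2-TZVP//B3LYP-D3(BJ)/def2-SVP in the gas phase. The fourth has a -4.7 kcal/mol reaction energy in electronic energy between the minima at the two ends of the path at ωB97M-V/def2-TZVP//B3LYP-D3(BJ)/def2-SVP in the gas phase.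

Now back to the barrier, and to how each single-point level stands against the level of the structures. Take them one at a time. Going from B3LYP-D3(BJ)/def2-SVP to B3LYP/def2-SVP//B3LYP-D3(BJ)/def2-SVP, in electronic energy in the gas phase, moves the barrier, counted from the minimum at the reactant end of the path, by 0.0 kcal/mol, which counts as about the same. Going from B3LYP-D3(BJ)/def2-SVP to M06-2X/def2-TZVP//B3LYP-D3(BJ)/def2-SVP, in electronic energy in the gas phase, raises the barrier, counted from the minimum at the reactant end of the path, by 2.2 kcal/mol. Going from B3LYP-D3(BJ)/def2-SVP to ωB97M-V/def2-TZVP//B3LYP-D3(BJ)/def2-SVP, in electronic energy in the gas phase, moves the barrier, counted from the minimum at the reactant end of the path, by 0.4 kcal/mol, which counts as about the same.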